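Which groups sit on or next to the reacting atoms in `CC[N+:5](=[CH2:9])[O-:1].N#C/[CH:4]=[CH:3]/C#N>>CC[N:5]1[CH2:9][C@H:4](C#N)[C@@H:3](C#N)[O:1]1`?

The step drawn here, read from left to right, is a 1,3-dipolar cycloaddition of a nitrone to an alkene.

The nitrone `[CH2:9]=[N+:5]([O-:1])CC` reacts at its two ends, C9 and O1, with N5 between them. C9 is a methylene end and carries the double bond to N5. O1 carries a formal negative charge. N5 carries a formal positive charge and the ethyl group.

The alkene `N#C/[CH:4]=[CH:3]/C#N` reacts at C3 and C4, the two carbons of its double bond. Each of them bears one cyano group and one hydrogen, and the two cyano groups stand on opposite sides of that double bond.

Which bonds are new on the product side? Two bonds form: C9-C4 joins the methylene end of the nitrone to one alkene carbon, and O1-C3 joins the oxygen to the other.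

What has gone from the reactant side? C9-N5 drops to a single bond, and C4-C3 drops to a single bond. The formal charges at N5 and O1 are gone as well.

What does the product look like? It is `CC[N:5]1[CH2:9][C@H:4](C#N)[C@@H:3](C#N)[O:1]1`, a neutral ring of five atoms: O1, N5, C9, C4 and C3. C3 and C4 are stereocentres, each with its configuration given in the drawing.

Both reaction energies are taken between the separate, relaxed molecules of the two sides, the reactant side's energy being taken off the product side's; the class is one in which two molecules become one; a single level serves throughout, B3LYP-D3(BJ)/def2-SVP in the gas phase, for geometries and harmonic frequencies too. The correction of this step is +4.0 kcal/mol: its reaction energy is -25.7 kcal/mol in electronic energy and -21.7 kcal/mol with zero-point energy. The correction is a change in zero-point energy, the energy that every vibration keeps even at absolute zero: one molecule made from two has more vibrations than the two had together. Taking every class together, over 22,029 computed steps in which two molecules become one, none larger than 28 non-hydrogen atoms, around a median of +4.5 kcal/mol, four in five of the corrections lie from +3.4 kcal/mol to +5.6 kcal/mol; so a step of no known class is estimated by its electronic reaction energy plus 4.5 kcal/mol, with 1.1 kcal/mol as the margin. That count is mostly of cycloadditions, though, and a whole class of any kind can lie outside its margin. Set apart as this class, 494 counted steps show a median correction of +4.2 kcal/mol, with +3.6 kcal/mol to +4.7 kcal/mol for four in five; this step lies inside that range. On a further step of the class the estimate of the reaction energy with zero-point energy is its electronic reaction energy plus 4.2 kcal/mol, give or take 0.6 kcal/mol (how far that range reaches from its median); neither margin says how accurate a reaction energy is at this level: each measures the spread of the correction. This step by the coarser rule: -21.2 kcal/mol, against -21.7 kcal/mol from the calculation, a gap of 0.5 kcal/mol, inside that rule's margin of 1.1 kcal/mol. With the class known, -25.7 kcal/mol plus 4.2 kcal/mol comes to -21.5 kcal/mol, which leaves 0.2 kcal/mol to the computed -21.7 kcal/mol, inside the class's margin of 0.6 kcal/mol; on this step the class's rule is the closer of the two.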